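`C=[C:9](C(C)=O)[C:1]([OH:6])=[CH2:5]`

Two bonds carry this step: C9-C5 forms and C1-C9 breaks. In the reactant `C=[C:9](C(C)=O)[C:1]([OH:6])=[CH2:5]`, C9 is the substituted carbon of a terminal alkene and also bears an acetyl group; it is bonded to C1, which holds the hydroxyl oxygen O6 and is drawn with a double bond to the methylene carbon C5. In the product `[H]/[O+:6]=[C-:1]\[CH2:5][C:9](=C)C(C)=O`, C9 is attached to C5, and C1 is left with two neighbours, C5 and O6. The whole alkenyl ketone fragment has thus moved from one carbon of the enol unit to the adjacent one. In the drawn structures C1-C5 drops to a single bond, and C1-O6 rises to a double bond, with a formal positive charge on O6 and a formal negative charge on C1. The hydrogen on O6 stays where it is.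

At the saddle point C9 is in contact with the carbon it leaves and the carbon it joins, so C1, C5 and C9 form a three-membered ring of reacting atoms; C1-O6 changes outside that ring. The saddle point and the minima on both sides were optimised at B3LYP-D3(BJ)/def2-SVP, and the other levels are single points on those structures.

How high is the barrier of such a shift, which trades a neutral enol for a product drawn with separated charges? How does the number differ among these levels for this one saddle point? For the convention, what follows is electronic energy at B3LYP-D3(BJ)/def2-SVP in the gas phase wherever nothing else is named, with each barrier counted from the minimum at the reactant end of the path. The migration of C9 then costs a 68.9 kcal/mol barrier in electronic energy above the minimum at the reactant end of the path at B3LYP-D3(BJ)/def2-SVP in the gas phase. Leaving out the dispersion term, the computed value is a 68.8 kcal/mol barrier in electronic energy above the minimum at the reactant end of the path at B3LYP/def2-SVP//B3LYP-D3(BJ)/def2-SVP in the gas phase. The third level yields a 68.2 kcal/mol barrier in electronic energy above the minimum at the reactant end of the path at M06-2X/def2-TZVP//B3LYP-D3(BJ)/def2-SVP in the gas phase.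

The energy of the product minimum is the next quantity. The geometry's own level finds a 50.9 kcal/mol reaction energy in electronic energy between the minima at the two ends of the path at B3LYP-D3(BJ)/def2-SVP in the gas phase. Next comes a 50.4 kcal/mol reaction energy in electronic energy between the minima at the two ends of the path at B3LYP/def2-SVP//B3LYP-D3(BJ)/def2-SVP in the gas phase. The last single point has a 49.6 kcal/mol reaction energy in electronic energy between the minima at the two ends of the path at M06-2X/def2-TZVP//B3LYP-D3(BJ)/def2-SVP in the gas phase.

Now the shifts of the barrier. As for dispersion, at B3LYP-D3(BJ)/def2-SVP, in electronic energy, the D3(BJ) dispersion term moves the barrier, counted from the minimum at the reactant end of the path, by 0.2 kcal/mol, which counts as about the same. For the remaining level, set against B3LYP-D3(BJ)/def2-SVP, M06-2X/def2-TZVP//B3LYP-D3(BJ)/def2-SVP moves the barrier, counted from the minimum at the reactant end of the path, by 0.7 kcal/mol, which counts as about the same, both in electronic energy in the gas phase.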